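Which bonds change in `CS[C:6](=[S:3])[O:7][C@@H:9](C(C)=O)[CH2:4]c1ccccc1>>CS[C:6]([SH:3])=[O:7].CC(=O)/[CH:9]=[CH:4]/c1ccccc1`, and between which atoms?

The bonds change in a ring of six reacting atoms at the saddle point: S3, C6, O7, C9, C4 and H4, read around the ring, with H4 closing it onto S3. As drawn, from left to right, this step is a Chugaev elimination.

Take the reactant part by part. It is a dithiocarbonate ester. Its central carbon, C6, carries three groups: a methylthio group, a double bond to the sulfur S3, and a single bond to O7. O7 links C6 to C9, a stereocentre that bears one hydrogen, an acetyl group and C4. C4 is a methylene carbon: it holds H4, a second hydrogen and a phenyl group.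

Now the changes. Two bonds break. H4-C4 breaks, which leaves C4 with one hydrogen, and C9-O7 breaks, which parts the dithiocarbonate fragment from C9. One bond forms: H4-S3, between that hydrogen and the thiocarbonyl sulfur. Three further bonds keep their atoms and change in order. C4-C9 rises to a double bond, O7-C6 rises to a double bond, and C6-S3 drops to a single bond. The methylthio, acetyl and phenyl groups keep their own bonds as drawn.

One molecule gives two. What is new in `CS[C:6](=[O:7])[SH:3]` is the carbonyl group at C6 and the hydrogen on S3. What is new in `CC(=O)/[CH:9]=[CH:4]/c1ccccc1` is the alkene C4-C9, with the acetyl group on C9 and the phenyl group on C4 trans across it, and the stereocentre at C9 is gone.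

In this class one molecule passes through the saddle point; level, geometries and harmonic frequencies: B3LYP-D3(BJ)/def2-SVP; an ideal gas, 298.15 K, 1 atm; barriers count from the reactant at its lowest located minimum. A Gibbs free energy of activation adds to the electronic barrier the changes in zero-point energy, thermal enthalpy and, times minus the temperature, entropy. The barrier goes from 35.1 kcal/mol in electronic energy to 32.2 kcal/mol in free energy: by -2.9 kcal/mol. 109 reactions counted for the class: a median correction of -4.8 kcal/mol, four in five between -5.9 kcal/mol and -3.2 kcal/mol; here it lies over that range. For a further reaction of the class: its electronic barrier less 4.8 kcal/mol, margin 1.6 kcal/mol: enough in at least four of five counted reactions. What the median correction gives here, 30.3 kcal/mol, misses the computed 32.2 kcal/mol by 1.9 kcal/mol: outside the margin.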